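What sits at the reacting atoms in `CCC[C:5]#[C:2][CH2:7][O:1][S:8]c1ccccc1>>CCC[C:5](=[C:2]=[CH2:7])[S@@:8](c1ccccc1)=[O:1]`, straight from the drawing: a propyl chain on the alkyne carbon C5, and the methylene carbon C7 on the other alkyne carbon, C2. C7 carries O1, and O1 is singly bonded to S8, which bears a phenyl ring. As drawn, from left to right, this step is a [2,3]-sigmatropic rearrangement of a propargylic sulfenate to an allenyl sulfoxide.

The reactant is an open chain, and the atoms in play run in the order C5, C2, C7, O1, S8, with sulfur at one end of that run and the alkyne carbon at the other. C5-S8 forms and C7-O1 breaks, so one bond is new and one is lost. At the saddle point the reacting atoms form a ring of five atoms.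

The product is new in two places. C5, C2 and C7 now make up an allene with a terminal methylene end: C2-C7 rises to a double bond, and C5-C2, a triple bond in the reactant, is drawn as a double bond. C5 now bears sulfur, and O1-S8 rises to a double bond, which makes S8 a sulfoxide sulfur.

On geometries from B3LYP-D3(BJ)/def2-SVP throughout: electronic energies in the gas phase, with barriers from the reactant at its lowest located minimum. The barrier of this step: 23.9 kcal/mol at B3LYP-D3(BJ)/def2-SVP; 25.4 kcal/mol at ωB97M-V/def2-TZVP; the move, +1.5 kcal/mol. The moves of 138 steps computed alike in its class have the median +1.5 kcal/mol; eight of ten moves range from -0.5 kcal/mol to +4.0 kcal/mol: this step lies inside that span. In size the class's median move, +1.5 kcal/mol, stays under the allowance, so the allowance matters more; take what B3LYP-D3(BJ)/def2-SVP gives for the barrier of a next step computed alike, add the class's median, and the result estimates the ωB97M-V/def2-TZVP barrier within an allowance of 2.5 kcal/mol: eight of ten or more of the steps counted came within the allowance. If nothing is added, this step's barrier at B3LYP-D3(BJ)/def2-SVP is 1.5 kcal/mol off the one at ωB97M-V/def2-TZVP; once the median is added the distance is 0.0 kcal/mol (the sum: 25.4 kcal/mol): within the allowance. This step belongs to the 138 steps counted.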